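The case pairs the diazo compound `C[Si](C)(C)[CH:2]=[N+:1]=[N-:6]` with the cyclic anhydride `C[C:9]1=[CH:5]C(=O)OC1=O`. Read from the drawings, the diazo carbon C2 carries a trimethylsilyl group and one hydrogen and is doubly bonded to N1, which bears the formal positive charge; the terminal N6 bears the formal negative charge. In the anhydride, a ring of five atoms as drawn, the ring double bond joins C9 and C5. C9 carries a methyl group, C5 a hydrogen, and each of the two is attached to one of the ring carbonyl carbons.

The product is `C[Si](C)(C)[C@@H:2]1[N:1]=[N:6][C@@:9]2(C)C(=O)OC(=O)[C@@H:5]12`. Comparison of the drawings gives the bookkeeping. C2-C5 forms and N6-C9 forms, so a second ring is closed onto the anhydride ring, sharing the C5 and C9 edge. C2-N1 drops to a single bond, and C5-C9 drops to a single bond. The double bond between the two nitrogen atoms stays a double bond in the drawing, while the formal charges on N1 and N6 are gone. At the transition state the reacting atoms C2, N1, N6, C9 and C5 form a ring of five atoms.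

The drawings leave several things open. How do the changes spread along the path: in a single sweep, or with a pause between them? Where on the path does the transition state lie? How high is the barrier, and how long are the two new contacts while the energy is being spent?

Two conventions are needed for what comes next. On the electronic descriptors, by bond order is meant the Wiberg bond order in the IAO basis, by charge the IAO charge. On the energies, unless something else is named, an energy here is an electronic energy at B3LYP-D3(BJ)/def2-SVP in the gas phase, and a barrier is counted from the complex of the two partners.

As to the overall form of the profile, along the path the bonds change in one stage. The path is then taken from the reactant end, and the things to watch at each stop are the two contacts C2-C5 and N6-C9, with the energy alongside them. On the reactant side of the summit, 27% into the stretch of the path in which the bonds change, the electronic energy at B3LYP-D3(BJ)/def2-SVP in the gas phase stands at 12.1 kcal/mol above the complex of the two partners; C2-C5 is 2.37 Å long (bond order 0.19), N6-C9 is 2.43 Å long (0.14).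

The next thing to look for is the summit itself. According to the calculation, the transition state lies at 45% of the stretch of the path in which the bonds change, and judged by how far the bond changes have come, the transition state is early. The markers for the two new bonds can be set beside this position: C2-C5 is half changed at 49% of the stretch of the path in which the bonds change, and N6-C9 is half changed at 60% of that stretch.

A stop on the product side of the saddle point shows where the same two contacts stand once the summit is passed: 51% into the stretch of the path in which the bonds change, the electronic energy at B3LYP-D3(BJ)/def2-SVP in the gas phase stands at 15.2 kcal/mol above the complex of the two partners; C2-C5 is 2.06 Å long (bond order 0.51), N6-C9 is 2.20 Å long (0.36).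

There remains the height of the summit. The optimised path itself yields a barrier of 15.7 kcal/mol in electronic energy above the complex of the two partners at B3LYP-D3(BJ)/def2-SVP in the gas phase. A single-point evaluation on the same geometries returns a barrier of 17.0 kcal/mol in electronic energy above the complex of the two partners at ωB97M-V/def2-TZVP//B3LYP-D3(BJ)/def2-SVP in the gas phase.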